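`[CH:3]#[N+:2][CH2-:8].N#Cc1cccc([C:1]#[CH:9])c1`

C3-C9 and C8-C1 are the bonds you have to make, and to see what has to be broken, you read the reaction as drawn: `[CH:3]#[N+:2][CH2-:8].N#Cc1cccc([C:1]#[CH:9])c1>>N#Cc1cccc([C:1]2=[CH:9][CH:3]=[N:2][CH2:8]2)c1`. As drawn, from left to right, this step is a 1,3-dipolar cycloaddition of a nitrile ylide to an alkyne.

What are you looking at on the left? The first molecule, `[CH:3]#[N+:2][CH2-:8]`, is the ylide: C3 carries one hydrogen and a triple bond to N2, N2 bears the formal positive charge, and C8, the methylene carbon joined to N2, bears the formal negative charge. The second molecule, `[CH:9]#[C:1]c1cccc(C#N)c1`, is a terminal alkyne: C9 carries one hydrogen, and C1 carries a benzene ring with a cyano group meta to the alkyne.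

And on the right? The product, `N#Cc1cccc([C:1]2=[CH:9][CH:3]=[N:2][CH2:8]2)c1`, is a five-membered ring with one nitrogen in it, and it has no formal charges. What is gone from the left side? No bond breaks outright. The C9-C1 triple bond becomes a double bond, and the triple bond from C3 to N2 is drawn double as well. What do you find on the ring carbons? C1 holds the benzene ring, C9 and C3 hold one hydrogen each, and C8 holds two.

Reaction energies are differences between the separate, relaxed molecules of the two sides; only the level of the energy changes: the geometries are those of B3LYP-D3(BJ)/def2-SVP; the energies are electronic, in the gas phase. For this step the calculation gives a reaction energy of -91.9 kcal/mol at M06-2X/def2-TZVP and of -96.0 kcal/mol at ωB97M-V/def2-TZVP, a shift of -4.1 kcal/mol. Over 296 counted steps of this class, the median shift is -4.8 kcal/mol and eight of ten fall between -5.7 kcal/mol and -4.2 kcal/mol; among those counted, this step lies over that span. On a further step of the class, its reaction energy at M06-2X/def2-TZVP less 4.8 kcal/mol stands for the one at ωB97M-V/def2-TZVP, give or take 0.9 kcal/mol, that span's farthest reach from its median; the margin tells how well the one level can stand in for the other in this class, not how accurate either is. On this step: -91.9 kcal/mol less 4.8 kcal/mol gives -96.7 kcal/mol; at ωB97M-V/def2-TZVP the calculation gives -96.0 kcal/mol; 0.7 kcal/mol apart, inside the margin; a step beyond the span's end nearer the median can still lie inside the margin, which is the span's longer side.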